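Look at the bonds that this step has to make and break in `O=[CH:5][NH:8]O.N[CH:2]=[O:1]>>N[C@H:2]([O:1][CH:5]=O)[NH:8]O`: N8-C2 and C5-O1 form, N8-C5 breaks, and C2-O1 drops to a single bond. What is called its class here: steps of two public data sets, computed anew, whose bonds form, break and change in order between the same elements and in the same pattern as this one's. What are the two molecules? One is `O=[CH:5][NH:8]O`, formamide with a hydroxy group on its nitrogen. Its carbon, C5, bears a hydrogen and a doubly bonded oxygen that carries no label, and its nitrogen, N8, bears a hydrogen and the hydroxy group. The other is plain formamide, `N[CH:2]=[O:1]`. Its carbon, C2, bears a hydrogen and an amino group, and its oxygen, O1, is bonded to C2 alone. Neither molecule as drawn holds a ring. What does each partner give up? The hydroxy amide gives up the link between its carbon and its nitrogen, and formamide gives up one of the two bonds between its carbon and its oxygen. Which atoms take part, then? There are four of them, N8, C5, O1 and C2, and at the saddle point these reacting atoms form a ring of four atoms. What is new in the product, `N[C@@H:2]([NH:8]O)[O:1][CH:5]=O`? C2 now bears four different neighbours: its hydrogen, the amino group, O1 and N8, which still carries its hydrogen and its hydroxy group. O1 now links C2 to C5. C5 keeps its hydrogen and its doubly bonded oxygen, and with O1 it makes up a formate ester group.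

The geometries come from B3LYP-D3(BJ)/def2-SVP; the barriers, electronic energies in the gas phase, count from the separated molecules. Between M06-2X/def2-TZVP and ωB97M-V/def2-TZVP this step's barrier moves by -0.2 kcal/mol: from 34.9 kcal/mol to 34.7 kcal/mol. Over 121 steps of the class, computed alike, that change has a median of -1.0 kcal/mol; its middle eight tenths run from -2.4 kcal/mol to -0.1 kcal/mol: this step lies inside that span. For a next step of this class computed alike: add the class's median to the barrier at M06-2X/def2-TZVP and allow for 1.4 kcal/mol: in eight of ten or more of these steps the sum lay that near the barrier at ωB97M-V/def2-TZVP. On this step itself 34.9 kcal/mol with the median added gives 33.9 kcal/mol, 0.8 kcal/mol from the 34.7 kcal/mol at ωB97M-V/def2-TZVP: within that allowance; taken as it is, the barrier at M06-2X/def2-TZVP misses that at ωB97M-V/def2-TZVP by 0.2 kcal/mol; this step is one of the 121 steps counted.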